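`CO[B:8](OC)[CH2:5]/[CH:1]=[CH:9]/Cl.FC(F)[CH:6]=[O:7]`

Six atoms make up the ring in which the bonds change: B8, C5, C1, C9, C6 and O7, and in the calculation the transition state has this ring as a chair. Tracing it around: B8 to C5, C5 to C1, C1 to C9, then across to C6, on to O7 and back to B8.

Writing the partners down with their labels helps. One is `CO[B:8](OC)[CH2:5]/[CH:1]=[CH:9]/Cl`. Boron B8 carries two methoxy groups and the methylene carbon C5, C5 is joined to C1, C1 is double-bonded to C9, and C9 carries the chlorine. The other is `FC(F)[CH:6]=[O:7]`, with carbonyl carbon C6 double-bonded to O7 and a difluoromethyl group on C6. The drawn product is `CO[B:8](OC)[O:7][C@H:6](C(F)F)[C@@H:9](Cl)[CH:1]=[CH2:5]`. Boron now has three oxygens around it, the two methoxy oxygens and O7, and C6 and C9 are both stereocentres.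

The step drawn here, read from left to right, is an allylboration of an aldehyde.

Comparing the drawings, two bonds form, C9-C6 and B8-O7, and one breaks, C5-B8. C1-C5 rises to a double bond, while C9-C1 and O7-C6 each drop to a single bond. The new carbon-carbon bond is made at C9, the other end of the three-carbon chain from boron.

What is open? Where on the path does the transition state lie? How high is the barrier? Do the bonds change together or one after the other? And what is the energy difference between the two ends of the path?

Two conventions, for my later self. Energies are given in electronic energy at B3LYP-D3(BJ)/def2-SVP in the gas phase, unless something else is named, and a barrier is counted from the complex of the two partners. Also, by bond order is meant the Wiberg bond order in the IAO basis.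

The bonds to look at are C9-C6, B8-O7 and C5-B8. The drawings show C5-B8 present in the reactant, while C9-C6 and B8-O7 are absent from both partners. Now along the path, starting from the reactant end, with those three bonds in view. 2% into the stretch of the path in which the bonds change, the electronic energy at B3LYP-D3(BJ)/def2-SVP in the gas phase stands at 3.4 kcal/mol above the complex of the two partners; C9-C6 is 2.78 Å long (bond order 0.05), B8-O7 is 2.22 Å long (0.15), C5-B8 is 1.61 Å long (0.90).

Next, the top of the climb. Where does it sit? The transition state lies at 44% of the stretch of the path in which the bonds change, and judged by how far the bond changes have come, the transition state is early.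

How high is it? In the calculation the climb comes out as an 8.7 kcal/mol barrier in electronic energy above the complex of the two partners at B3LYP-D3(BJ)/def2-SVP in the gas phase. Beside it stands a 12.1 kcal/mol barrier in electronic energy above the complex of the two partners at ωB97M-V/def2-TZVP//B3LYP-D3(BJ)/def2-SVP in the gas phase.

At the top itself, how do the bonds stand against each other? At the transition state, C9-C6 is less advanced than B8-O7, and at the transition state, C5-B8 is less advanced than B8-O7.

Now the whole path, bond by bond. The three bonds each have a midpoint to note down: B8-O7 reaches half of its change at 43% of the stretch of the path in which the bonds change; C9-C6 reaches half of its change at 58% of that stretch; C5-B8 reaches half of its change at 61% of that stretch.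

And the character of the path as a whole? The path has a single stage, and along the path C9-C6 and C5-B8 change together.

Then the same three bonds again, this time on the product side of the top, where the carbon-carbon link and the boron-oxygen link are the ones to read against the bond to the methylene carbon. 75% into the stretch of the path in which the bonds change, the electronic energy at B3LYP-D3(BJ)/def2-SVP in the gas phase stands at 9.6 kcal/mol below the complex of the two partners; C9-C6 is 1.78 Å long (bond order 0.80), B8-O7 is 1.44 Å long (0.93), C5-B8 is 2.07 Å long (0.25).

Worth noting: the point at 75% of that stretch is not the path's end: its energy stands 32.9 kcal/mol above the minimum at the product end of the path. The step has a -42.5 kcal/mol reaction energy in electronic energy between the minima at the two ends of the path at B3LYP-D3(BJ)/def2-SVP in the gas phase.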